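For `ClC(Cl)(Cl)[C:8]([O:5][C@H:9](C1CC1)[CH:2]=[CH2:6])=[NH:7]>>ClC(Cl)(Cl)[C:8](=[O:5])[NH:7][CH2:6]/[CH:2]=[CH:9]\C1CC1`, how high is the barrier, how long are the changing bonds at the transition state, and where along the path does that transition state stand?

The forecaster thought of the driving force straight away: an imidate should become a far more stable amide. As drawn, from left to right, this step is a [3,3]-sigmatropic rearrangement of an allylic imidate to an amide (the Overman type).

Let us read the drawing before going on. In the reactant, C8 carries the trichloromethyl group, a double bond to N7 and a single bond to O5. O5 links C8 to C9. C9 bears the cyclopropyl ring and is joined to C2, and C2 has a double bond to the terminal carbon C6. Two changes are drawn: N7-C6 forms and O5-C9 breaks. In the same step, C8-O5 rises to a double bond, N7-C8 drops to a single bond, C9-C2 rises to a double bond and C2-C6 drops to a single bond.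

Now back to the forecaster's reasoning. The forecaster reasoned that the trichloromethyl group would make the imidate oxygen a better leaving group. It reasoned that the cyclopropyl group on C9 would stabilise partial positive character there. The forecaster judged that these two groups would both help a neutral thermal reaction with no catalyst. The forecaster pictured a loose, dissociative transition state. The oxygen-carbon bond should be weak, and the nitrogen-carbon bond should form comparatively late. The forecaster expected O5-C9 to be stretched and N7-C6 to be still long at the saddle point. The forecaster reasoned that a product so far below the imidate should put the transition state on the reactant side, and it judged the position early.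

Now for the calculation. The optimised transition state is a chair: its ring of six reacting atoms lies roughly as in the chair form of cyclohexane. This saddle point carries a single imaginary frequency of 329i cm-1, and the path has a single stage.

Take the breaking bond next. The path has O5-C9 at 1.45 Å at the reactant end of the path and then O5-C9 at 2.04 Å at the transition state. The forecast of 2.00 Å for O5-C9 was 0.04 Å too short, which counts as a hit.

Across the ring, the structure has N7-C6 at 2.33 Å. The forecast of 2.20 Å for N7-C6 was 0.13 Å too short, which counts as a hit. The new bond then ends with N7-C6 at 1.45 Å at the product end of the path.

Bond orders come next. By bond order is meant the Wiberg bond order in the IAO basis, by charge the IAO charge, at B3LYP-D3(BJ)/def2-SVP. For the two bonds drawn as forming and breaking, the saddle point has an N7-C6 bond order of 0.22 at the transition state and an O5-C9 bond order of 0.32. Around C8 the structure has a C8-O5 bond order of 1.39 and an N7-C8 bond order of 1.59. Along the chain of C9, C2 and C6 it has a C9-C2 bond order of 1.31 and a C2-C6 bond order of 1.61.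

Charges at the two ends of the forming bond are worth a look as well. The calculation has N7 with a charge of -0.47 e at the reactant end of the path and N7 with a charge of -0.47 e at the transition state. At the other end it has C6 with a charge of -0.28 e at the reactant end of the path and C6 with a charge of -0.16 e at the transition state.

Watch the motion across the saddle point too. O5-C9 makes up 51% of the stretching of the two forming and breaking bonds in the imaginary mode, and N7-C6 makes up 49% of the stretching of the two forming and breaking bonds in the imaginary mode.

How far has each bond come? O5-C9 has covered 63% of the way to its product bond order at the transition state, and N7-C6 has covered 23% of the way to its product bond order. At the transition state, O5-C9 is further along than N7-C6, and along the path O5-C9 changes before N7-C6. On average the two forming and breaking bonds stand at 43% of their change in bond order at the transition state, with a synchronicity of 0.53 at the transition state. The blind forecast that the transition state would be early does not hold: the transition state is central.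

Last comes the energy. The setting, unless another is named: electronic energy, ωB97M-V/def2-TZVP//B3LYP-D3(BJ)/def2-SVP, the gas phase, with a barrier measured from the reactant at its lowest located minimum. The product end comes first, with a reaction energy of -16.7 kcal/mol between the reactant and the product, each at its lowest located minimum, in electronic energy at ωB97M-V/def2-TZVP//B3LYP-D3(BJ)/def2-SVP in the gas phase. For the climb to the saddle point, level after level on the same structures (the saddle point and the minima on both sides, from B3LYP-D3(BJ)/def2-SVP), the barrier in electronic energy above the reactant at its lowest located minimum in the gas phase reads 29.2 kcal/mol at B3LYP-D3(BJ)/def2-SVP, 27.2 kcal/mol at B3LYP-D3(BJ)/6-31G(d), 27.7 kcal/mol at B3LYP-D3(BJ)/def2-TZVP, 32.4 kcal/mol at PBE0-D3(BJ)/def2-TZVP and 35.6 kcal/mol at ωB97M-V/def2-TZVP. The blind forecast of 27.0 kcal/mol for the barrier in electronic energy above the reactant at its lowest located minimum at ωB97M-V/def2-TZVP//B3LYP-D3(BJ)/def2-SVP in the gas phase was 8.6 kcal/mol too low.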